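What sits on the atoms that react in `C[C:1](Cl)=[C:7]=O.BrC=[C:5]=[O:3]>>C[C@:1]1(Cl)[C:7](=O)[O:3]/[C:5]1=C/Br`? C1 carries a methyl group and a chlorine atom and is doubly bonded to C7, which also holds a doubly bonded oxygen. C5 is doubly bonded to O3 and to a carbon that bears a bromine atom and a hydrogen.

Which bonds change? C1-C5 forms, and so does C7-O3. C1-C7 drops to a single bond, and C5-O3 drops to a single bond. The product as drawn holds a four-membered ring of C1, C7, O3 and C5. The methyl group and the chlorine atom stay on C1, and the carbon with the bromine atom stands outside the ring, doubly bonded to C5. The step drawn here, read from left to right, is a [2+2] cycloaddition of two ketenes to a 4-alkylidene beta-lactone (the diketene type).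

Where do the structures of the calculation come from? The saddle point and the minima on both sides were optimised at B3LYP-D3(BJ)/def2-SVP, and each further level named below is a single point on those structures. Two questions are open: how high is the barrier, and how far does its number differ from level to level?

Unless something else is named, an energy here is an electronic energy at B3LYP-D3(BJ)/def2-SVP in the gas phase, and a barrier is counted from the separated molecules. The step has to cross a barrier in electronic energy above the separated molecules at B3LYP-D3(BJ)/def2-SVP in the gas phase that comes to 15.9 kcal/mol. Its balance is a reaction energy in electronic energy between the separate, relaxed molecules of the two sides at B3LYP-D3(BJ)/def2-SVP in the gas phase that comes to -37.7 kcal/mol.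

What does the dispersion term contribute to this barrier? At B3LYP-D3(BJ)/def2-SVP, in electronic energy, the D3(BJ) dispersion term lowers the barrier, counted from the separated molecules, by 7.2 kcal/mol.

What does B3LYP/def2-SVP give, with the basis set kept and the dispersion term left out? The calculation arrives at a barrier in electronic energy above the separated molecules at B3LYP/def2-SVP//B3LYP-D3(BJ)/def2-SVP in the gas phase that comes to 23.0 kcal/mol. For the two sides of the step there is a reaction energy in electronic energy between the separate, relaxed molecules of the two sides at B3LYP/def2-SVP//B3LYP-D3(BJ)/def2-SVP in the gas phase that comes to -31.8 kcal/mol.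

And once the basis set changes as well, at B3LYP/6-31G(d)? The step then faces a barrier in electronic energy above the separated molecules at B3LYP/6-31G(d)//B3LYP-D3(BJ)/def2-SVP in the gas phase that comes to 22.6 kcal/mol. Its balance comes out as a reaction energy in electronic energy between the separate, relaxed molecules of the two sides at B3LYP/6-31G(d)//B3LYP-D3(BJ)/def2-SVP in the gas phase that comes to -33.0 kcal/mol. Set against B3LYP-D3(BJ)/def2-SVP, B3LYP/6-31G(d)//B3LYP-D3(BJ)/def2-SVP raises the barrier, counted from the separated molecules, by 6.7 kcal/mol, both in electronic energy in the gas phase.

Three levels with other names remain. What does M06-2X/def2-TZVP give? Here the step crosses a barrier in electronic energy above the separated molecules at M06-2X/def2-TZVP//B3LYP-D3(BJ)/def2-SVP in the gas phase that comes to 19.4 kcal/mol, and its balance is a reaction energy in electronic energy between the separate, relaxed molecules of the two sides at M06-2X/def2-TZVP//B3LYP-D3(BJ)/def2-SVP in the gas phase that comes to -36.3 kcal/mol. Set against B3LYP-D3(BJ)/def2-SVP, M06-2X/def2-TZVP//B3LYP-D3(BJ)/def2-SVP raises the barrier, counted from the separated molecules, by 3.5 kcal/mol, both in electronic energy in the gas phase.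

How does the step look at PBE0-D3(BJ)/def2-TZVP? It meets a barrier in electronic energy above the separated molecules at PBE0-D3(BJ)/def2-TZVP//B3LYP-D3(BJ)/def2-SVP in the gas phase that comes to 16.0 kcal/mol. Its two sides are separated by a reaction energy in electronic energy between the separate, relaxed molecules of the two sides at PBE0-D3(BJ)/def2-TZVP//B3LYP-D3(BJ)/def2-SVP in the gas phase that comes to -40.2 kcal/mol. Set against B3LYP-D3(BJ)/def2-SVP, PBE0-D3(BJ)/def2-TZVP//B3LYP-D3(BJ)/def2-SVP moves the barrier, counted from the separated molecules, by 0.1 kcal/mol, which counts as about the same, both in electronic energy in the gas phase.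

What is left for ωB97M-V/def2-TZVP? The calculation has a barrier in electronic energy above the separated molecules at ωB97M-V/def2-TZVP//B3LYP-D3(BJ)/def2-SVP in the gas phase that comes to 18.4 kcal/mol. The balance of the step stands at a reaction energy in electronic energy between the separate, relaxed molecules of the two sides at ωB97M-V/def2-TZVP//B3LYP-D3(BJ)/def2-SVP in the gas phase that comes to -38.1 kcal/mol. Set against B3LYP-D3(BJ)/def2-SVP, ωB97M-V/def2-TZVP//B3LYP-D3(BJ)/def2-SVP raises the barrier, counted from the separated molecules, by 2.5 kcal/mol, both in electronic energy in the gas phase.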